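What happens to this chain in this step, and how high is the climb?

Good question, and the drawing itself gets us started: `[H]/N=[C:5](/C)[O:3]C/[CH:8]=[C:2](/C)O>>[H]/N=[C:5](/C)[C@:2](C)(O)[C@@H:8]1C[O:3]1`. In the reactant, C5 carries a methyl group and a double bond to a nitrogen that bears a hydrogen, and its third partner is O3. O3 leads through a methylene carbon to C8, and C8 is doubly bonded to C2, which carries a methyl group and a hydroxyl group. In the product, C5 keeps its methyl group and its double bond to nitrogen, and it is joined to C2. C2 keeps its methyl and hydroxyl groups, and C8, the methylene carbon and O3 make a ring of three atoms. So C5-C2 forms, C8-O3 forms, C5-O3 breaks, and C2-C8 drops to a single bond.

Now take the structures alone. The forecaster reasoned that the enol carbon C2 would be the nucleophile and that C5 would be the electrophile, mistaking C2 for the enol's nucleophilic carbon, which is C8. On that premise, it expected C2 to push onto C5 with the nitrogen accepting charge. It expected C5-C2 to form before C5-O3 would break. The forecaster reasoned that O3 would then swing onto C8 in a later phase behind the single saddle, so the path would run in two stages. The forecaster argued that closing the ring, breaking C5-O3 and giving up conjugation would all cost energy. It judged that the transition state would be central.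

Let us walk along the path. The level is B3LYP-D3(BJ)/def2-SVP in the gas phase and the energies are given in electronic energy, unless something else is named; a barrier is counted from the minimum at the reactant end of the path. Charges are IAO charges and bond orders are Wiberg bond orders in the IAO basis. Watch the bonds at C5 on the climb: at 24% of the stretch of the path in which the bonds change the electronic energy at B3LYP-D3(BJ)/def2-SVP in the gas phase is 57.9 kcal/mol above the minimum at the reactant end of the path, with C5-C2 at 2.16 Å (bond order 0.16), C8-O3 at 2.10 Å (0.07), C5-O3 at 1.66 Å (0.76).

Do the bonds change together or one after the other? The blind forecast that the path would run in two stages does not hold: the path runs in one stage. Bond by bond, C5-O3 reaches half of its change at 44% of the stretch of the path in which the bonds change, C5-C2 reaches half of its change at 48% of that stretch, and C8-O3 reaches half of its change at 58% of that stretch. As for the sequence at C5, the blind forecast that C5-C2 would change before C5-O3 along the path stays open: the calculation does not settle it.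

Where does the transition state lie? The transition state lies at 52% of the stretch of the path in which the bonds change. The blind forecast that the transition state would be central holds: judged by how far the bond changes have come, the transition state is central. The climb to that saddle comes out as a barrier of 82.0 kcal/mol in electronic energy above the minimum at the reactant end of the path at B3LYP-D3(BJ)/def2-SVP in the gas phase. Beside it stands a barrier of 84.7 kcal/mol in electronic energy above the minimum at the reactant end of the path at ωB97M-V/def2-TZVP//B3LYP-D3(BJ)/def2-SVP in the gas phase. On the height, the blind forecast of 42.0 kcal/mol for the barrier in electronic energy above the minimum at the reactant end of the path at B3LYP-D3(BJ)/def2-SVP in the gas phase lies 40.0 kcal/mol under the calculated value. Turn to O3 and its two partners C5 and C8: at 52% of the stretch of the path in which the bonds change the electronic energy at B3LYP-D3(BJ)/def2-SVP in the gas phase is 82.0 kcal/mol above the minimum at the reactant end of the path, with C5-C2 at 1.87 Å (bond order 0.53), C8-O3 at 1.97 Å (0.37), C5-O3 at 1.90 Å (0.41).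

At 52% of that stretch the path is not yet at its end: the energy there lies 59.8 kcal/mol above the minimum at the product end of the path. For the whole step the calculation gives a 22.2 kcal/mol reaction energy in electronic energy between the minima at the two ends of the path at B3LYP-D3(BJ)/def2-SVP in the gas phase.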